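`C=C[C:5]#[N+:8][O-:4].CC(=O)[C:9]1=[CH:1]C(=O)C=CC1=O`

Let us put on the board the ring of atoms in which the bonds change: C5, N8, O4, C1 and C9, five atoms in all. The reaction as drawn is `C=C[C:5]#[N+:8][O-:4].CC(=O)[C:9]1=[CH:1]C(=O)C=CC1=O>>C=C[C:5]1=[N:8][O:4][C@H:1]2C(=O)C=CC(=O)[C@@:9]12C(C)=O`. As drawn, from left to right, this step is a 1,3-dipolar cycloaddition of a nitrile oxide to an alkene.

Take the left-hand molecule, `C=C[C:5]#[N+:8][O-:4]`. C5, N8 and O4 form a chain there: C5 is triply bonded to N8, N8 carries a formal positive charge, and O4, joined to N8, carries a formal negative charge. C5 also bears the vinyl group, which stays as drawn on both sides of the arrow.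

The right-hand molecule, `CC(=O)[C:9]1=[CH:1]C(=O)C=CC1=O`, is a six-membered ring with two ring carbonyl groups. C9 and C1 are neighbours in that ring, joined by a double bond; C9 bears the acetyl group and C1 bears a hydrogen. The ring's other carbon-carbon double bond stays as drawn.

Two bonds form, C5-C9 and O4-C1. C5 joins the ring carbon that bears the acetyl group, and O4 joins the ring carbon that bears the hydrogen. In the drawing, C9-C1 drops to a single bond and C5-N8 drops to a double bond. N8 and O4 end up without formal charges, and C9 ends up bonded to four carbons. C9-C1 becomes the edge shared by the new ring and the old six-membered ring.

We now walk the path from the reactant end, and we fix the setting, unless another is named: electronic energy, B3LYP-D3(BJ)/def2-SVP, the gas phase; a barrier is measured from the complex of the two partners. Also, the bond orders are of Wiberg's kind, in the IAO basis.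

We keep our eyes on C5-C9 and O4-C1: once 23% of the stretch of the path in which the bonds change lies behind, the electronic energy at B3LYP-D3(BJ)/def2-SVP in the gas phase has come to 10.4 kcal/mol above the complex of the two partners; C5-C9 measures 2.43 Å (bond order 0.11), O4-C1 measures 2.28 Å (0.15).

Where does the transition state lie? 43% of the stretch of the path in which the bonds change lies before the transition state. There the calculation gives a 13.5 kcal/mol barrier at B3LYP-D3(BJ)/def2-SVP in the gas phase, in electronic energy, above the complex of the two partners. Beside it stands a 14.4 kcal/mol barrier at ωB97M-V/def2-TZVP//B3LYP-D3(BJ)/def2-SVP in the gas phase, in electronic energy, above the complex of the two partners.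

How much of their change have C5-C9 and O4-C1 made at that saddle point? The two forming bonds have made 32% of their change in bond order at the transition state, on average: by that measure (under 40% early, over 60% late) it is early; where it lies on the way, in per cent of the stretch, is another measure.

Which of the two has come further there? At the transition state, O4-C1 and C5-C9 are about equally far along.

And along the path, do the two change together or one after the other? Along the path O4-C1 and C5-C9 change together. C5-C9 reaches half of its change at 57% of the stretch of the path in which the bonds change, and O4-C1 reaches half of its change at 56% of that stretch. The path has a single stage.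

We return to C5-C9 and O4-C1 once more: once 98% of the stretch of the path in which the bonds change lies behind, the electronic energy at B3LYP-D3(BJ)/def2-SVP in the gas phase has come to 17.0 kcal/mol below the complex of the two partners; C5-C9 measures 1.60 Å (bond order 0.88), O4-C1 measures 1.51 Å (0.86).

The point at 98% of that stretch is not the path's end: its energy stands 4.8 kcal/mol above the minimum at the product end of the path. The calculation gives a -21.8 kcal/mol reaction energy at B3LYP-D3(BJ)/def2-SVP in the gas phase, in electronic energy, between the minima at the two ends of the path. For steps of this kind the more reliable ωB97M-V/def2-TZVP puts the reaction energy about 10 kcal/mol lower than B3LYP-D3(BJ)/def2-SVP does, which would make it about -32 kcal/mol for this step.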